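In the reaction as drawn, `C/[CH:8]=[N+:9](/C)[O-:1].C[C:6](C)=[N:5]C(F)(F)F>>C[C@@H:8]1[N:9](C)[O:1][N:5](C(F)(F)F)[C:6]1(C)C`, one methyl group and one hydrogen sit on C8 of the nitrone, a further methyl group sits on N9, O1 carries a formal negative charge and N9 a formal positive one; in the imine, C6 bears two methyl groups and N5 bears the trifluoromethyl group.

As drawn, from left to right, this step is a 1,3-dipolar cycloaddition of a nitrone to an imine. This way round is one of two ways in which these two partners could add; calculation alone does not settle which way such partners take in an experiment.

The nitrone contributes the chain C8, N9 and O1, with C8 and O1 at its ends, and the imine contributes C6 and N5. Two bonds form: C8-C6 links the two carbons, and O1-N5 links the nitrone's oxygen to the imine's nitrogen. C8-N9 drops to a single bond, and C6-N5 drops to a single bond. The formal charges of N9 and O1 are absent from the product, which is neutral at every atom as drawn. C8 is a drawn stereocentre in the product. At the transition state the reacting atoms form a ring of five atoms, in the exo arrangement.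

The geometries are those optimised in the gas phase, and a solvent model enters by single-point energies on them; barriers are heights above the separated molecules; the level is B3LYP-D3(BJ)/def2-SVP throughout, and the kind of energy is electronic. In the gas phase this step's barrier is 20.6 kcal/mol; in a conductor-like polarizable continuum model of acetonitrile it is 22.5 kcal/mol: a change of +1.9 kcal/mol. Among the steps counted for the class, 63 in all, the barrier shifts by a median of +3.7 kcal/mol, in eight of ten steps by +2.4 kcal/mol to +4.8 kcal/mol; this step, itself not counted, lies below that span; most steps with a note of their own were left out of such counts, and so was this one. As for a further step of this class, add 3.7 kcal/mol to the value in the gas phase, and the result estimates that step's barrier in the conductor-like model of acetonitrile, in most cases within 1.3 kcal/mol (so far does the span reach from its median); the margin takes up the spread of the shift: how near a continuum model comes to a real solvent is another matter. With this step's own numbers the rule reads 20.6 kcal/mol plus 3.7 kcal/mol, or 24.3 kcal/mol, while the conductor-like model of acetonitrile gives 22.5 kcal/mol; the gap, 1.8 kcal/mol, lies outside the margin; the barrier in the gas phase, left as it is, lies 1.9 kcal/mol from the value computed in the conductor-like model of acetonitrile.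

How often such an estimate holds was counted on some computed cases of the class; for further cases it may hold less often.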